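`CC(=O)OC[CH2:6][C:2](C)(C)[S@@:7](C)=[O:9]`

The sulfinyl group on C2 and the hydrogens on the neighbouring carbon C6 are what a synthetic chemist reads off this drawing: `CC(=O)OC[CH2:6][C:2](C)(C)[S@@:7](C)=[O:9]>>CC(=O)OC[CH:6]=[C:2](C)C.C[S:7][OH:9]`. The step drawn here, read from left to right, is a sulfoxide syn elimination.

The left side is one molecule, `CC(=O)OC[CH2:6][C:2](C)(C)[S@@:7](C)=[O:9]`, with an acetate ester at one end of its chain and the sulfoxide at the other. C2 carries two methyl groups as well as S7. S7 carries a methyl group and O9, and it is drawn as a stereocentre. C6 carries H6, a second hydrogen and the methylene that leads to the ester oxygen. C6 and S7 both stand one bond from C2, and O9 is bonded to S7 alone.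

The right side is two molecules. The first, `CC(=O)OC[CH:6]=[C:2](C)C`, is an acetate ester again, now with a carbon-carbon double bond in its chain. The second, `C[S:7][OH:9]`, is the small sulfur fragment: S7 with its methyl group, and O9 bearing the former H6 as a hydroxyl group on sulfur. The stereocentre mark at sulfur is gone on this side.

H6-C6 breaks. C2-S7 breaks. H6-O9 forms, and C6-C2 rises to a double bond. The sulfur-oxygen bond is drawn double on the left and single on the right.

Geometries, harmonic frequencies and energies are all computed at B3LYP-D3(BJ)/def2-SVP in the gas phase; in this class one molecule becomes two; for both reaction energies the reactant side's energy is taken off the product side's: a difference between the separate, relaxed molecules of the two sides; 298.15 K, every species an ideal gas at 1 atm; the entropy term means minus the temperature times the entropy of the product side less that of the reactant side, so lost entropy shows as a plus. In electronic energy the reaction energy is 12.4 kcal/mol, in free energy -4.5 kcal/mol: this step's correction comes to -16.9 kcal/mol. One molecule ends as two, so vibration has turned into free motion: the entropy term alone comes to -14.7 kcal/mol; beside the entropy term stands -2.2 kcal/mol of zero-point energy and thermal enthalpy. Over 8,900 computed steps of every class in which one molecule becomes two (up to 27 non-hydrogen atoms), -15.2 kcal/mol is the median correction, and from -17.1 kcal/mol to -13.4 kcal/mol lie four in five; for a step whose class is not counted, that gives the rule by the count of molecules: electronic reaction energy less 15.2 kcal/mol, margin 1.9 kcal/mol. The margin is too narrow for some kinds of splitting, though, which take off about 18 kcal/mol. Counting this class alone, 127 steps give a median correction of -15.7 kcal/mol, four in five between -17.3 kcal/mol and -14.5 kcal/mol; this step lies inside that range. The class's own rule puts the reaction energy in free energy of a further step of the class at its electronic reaction energy less 15.7 kcal/mol, margin 1.6 kcal/mol, that range's farthest reach from its median, which covers at least four in five of the counted steps; it is the correction's spread that the margin measures: how accurate the reaction energy is at this level is another matter. Worked on this step, the rule by the count of molecules gives -2.8 kcal/mol; the calculation has -4.5 kcal/mol; the two lie 1.7 kcal/mol apart, inside the count's margin of 1.9 kcal/mol. The class's rule on this step: 12.4 kcal/mol less 15.7 kcal/mol gives -3.3 kcal/mol, which lies 1.2 kcal/mol from the computed -4.5 kcal/mol, inside the class's margin of 1.6 kcal/mol; of the two the class's rule lands nearer.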